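The question is which bonds can form between `COc1ccco1` and `O=Cc1cc(F)cc(F)c1`, what barriers the four resulting paths have, and what goes with those barriers.

Start with the labelled furan, `CO[c:8]1o[cH:3][cH:7][cH:6]1`. C8 carries the methoxy group and stands next to the ring oxygen. C3, the other carbon next to that oxygen, carries hydrogen, and C6 and C7 lie between the two. The aldehyde is `Fc1cc(F)cc([CH:4]=[O:2])c1`: its carbonyl carbon C4 carries the difluorophenyl ring and a hydrogen, and O2 is the carbonyl oxygen.

C3 and C8 must each bond to one atom of the carbonyl group, and there are two ways to pair them. Pairing C3 with C4 and C8 with O2 gives the meta orientation, drawn here for the endo path: `CO[c:8]1o[cH:3][cH:7][cH:6]1.Fc1cc(F)cc([CH:4]=[O:2])c1>>CO[C@:8]12O[C@H:3]([CH:7]=[CH:6]1)[C@H:4](c1cc(F)cc(F)c1)[O:2]2`. Pairing C8 with C4 and C3 with O2 gives the ortho orientation, again drawn for the endo path: `CO[c:8]1o[cH:3][cH:7][cH:6]1.Fc1cc(F)cc([CH:4]=[O:2])c1>>CO[C@@:8]12O[C@@H:3]([CH:7]=[CH:6]1)[O:2][C@H:4]2c1cc(F)cc(F)c1`. Each orientation comes as an endo and an exo path, with the same bonds and a different stereochemistry in the drawn product. In all four, the reacting atoms form a ring of six atoms at the transition state. As drawn, C4-O2 drops to a single bond, C3-C7 and C6-C8 drop to single bonds, and C7-C6 rises to a double bond. On the meta paths C8 ends bonded to three oxygen atoms, on the ortho paths to two.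

From the structures the forecaster reasoned that the methoxy group on C8 would push electron density through the furan onto C3. It expected that the two fluorine atoms and the aromatic ring would make C4 a good electrophile. The forecaster reasoned that the meta paths would join this nucleophilic C3 to C4 and would leave the developing positive charge at C8 between two oxygen atoms. The forecaster thought that the ortho paths would fight this polarisation and would bring the aryl group up against the methoxy group. Both meta barriers should therefore lie below both ortho barriers. The forecaster expected that the endo arrangement would gain slightly from contact between the difluorophenyl ring and the furan in either orientation. The barriers should then rise in the sequence endo meta, exo meta, endo ortho, exo ortho.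

Unless something else is named, barriers are counted from the separated molecules and given in electronic energy, in the gas phase, at ωB97M-V/def2-TZVP//B3LYP-D3(BJ)/def2-SVP. The blind forecast that the barriers would rise in the order the endo meta path, the exo meta path, the endo ortho path and the exo ortho path holds as far as the calculation tells them apart: in rising order of the barrier in electronic energy above the separated molecules at ωB97M-V/def2-TZVP//B3LYP-D3(BJ)/def2-SVP in the gas phase: the endo meta path, 13.1 kcal/mol; the exo meta path, 14.8 kcal/mol; the endo ortho path, 23.1 kcal/mol, and the exo ortho path, 23.8 kcal/mol, about the same.

What do the four transition states look like? The bond orders are of Wiberg's kind, in the IAO basis, at B3LYP-D3(BJ)/def2-SVP. The transition state is central in all four paths.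

Geometry comes next, and the optimised structure has lengths of 1.82 Å for C3-C4 and 2.10 Å for C8-O2 at the transition state of the endo meta path. As for bond order, C3-C4 has made 68% of its change in bond order, and C8-O2 has made 32% of its change in bond order. At the transition state of the endo meta path, C3-C4 is further along than C8-O2.

Its exo partner has lengths of 1.84 Å for C3-C4 and 2.07 Å for C8-O2 at the transition state of the exo meta path. In this structure, C3-C4 has made 66% of its change in bond order, while C8-O2 has made 34% of its change in bond order. At the transition state of the exo meta path, C8-O2 is less advanced than C3-C4.

On the ortho side the new bonds are different ones, and the computed structure has lengths of 1.95 Å for C8-C4 and 1.92 Å for C3-O2 at the transition state of the endo ortho path. Here, C8-C4 has made 57% of its change in bond order, and C3-O2 has made 48% of its change in bond order.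

The remaining path comes with lengths of 2.01 Å for C8-C4 and 1.84 Å for C3-O2 at the transition state of the exo ortho path. For these two bonds, C8-C4 has made 55% of its change in bond order, and C3-O2 has made 53% of its change in bond order. At the transition state of the exo ortho path, C8-C4 and C3-O2 are about equally far along.

Back to the energies, and to the meta pair. The endo meta path is favoured over the exo meta path, of the paths computed. In the calculation, the barrier in electronic energy above the separated molecules at ωB97M-V/def2-TZVP//B3LYP-D3(BJ)/def2-SVP in the gas phase of the endo meta path lies 1.7 kcal/mol below that of the exo meta path. For the two endo paths, the barrier in electronic energy above the separated molecules at ωB97M-V/def2-TZVP//B3LYP-D3(BJ)/def2-SVP in the gas phase of the endo ortho path lies 10.0 kcal/mol above that of the endo meta path. Pairing the exo ortho path with the endo meta path, the barrier in electronic energy above the separated molecules at ωB97M-V/def2-TZVP//B3LYP-D3(BJ)/def2-SVP in the gas phase of the exo ortho path lies 10.7 kcal/mol above that of the endo meta path.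

Turning to the product side, in rising order of the reaction energy in electronic energy between the separate, relaxed molecules of the two sides at ωB97M-V/def2-TZVP//B3LYP-D3(BJ)/def2-SVP in the gas phase: the endo meta path, -5.1 kcal/mol, and the exo meta path, -4.7 kcal/mol, about the same; the endo ortho path, -1.4 kcal/mol; the exo ortho path, -0.1 kcal/mol.

Does the reaction energy go along with the barrier here?

Among the four paths, in every pair that differs in both, the lower barrier in electronic energy above the separated molecules at ωB97M-V/def2-TZVP//B3LYP-D3(BJ)/def2-SVP in the gas phase goes with the lower reaction energy between the separate, relaxed molecules of the two sides; in one further pair the barrier differs though the reaction energy does not.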